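When I get a new reaction on my desk, I look at what hangs on the carbons that have to react. In `C=[C:8](C)[NH2:4]`, C8 is the inner carbon of a carbon-carbon double bond, and it carries a methyl group and the amino group with N4; the other end of that double bond is a methylene end. In `N/[CH:7]=[CH:6]\O`, the double bond joins C7, which carries an amino group, to C6, which carries a hydroxyl group, and each of these two carbons also has one hydrogen.

The step as drawn is `C=[C:8](C)[NH2:4].N/[CH:7]=[CH:6]\O>>C=[C:8](C)[C@@H:7](N)[C@@H:6](O)[NH2:4]`. Comparing the two sides, C8-C7 forms, N4-C6 forms, C8-N4 breaks, and C6-C7 drops to a single bond. Two bonds form and one breaks. So the amino group with N4 leaves C8 and lands on C6, and C7 takes its place on C8. The double bond from C8 to its methylene end is drawn on both sides. C6 ends up with a hydroxyl group and an amino group on the same carbon, and C7 keeps its own amino group.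

That leaves plain questions for anyone who wants to make this happen. Where on the path does the transition state lie? How high is it? Do C8-C7, N4-C6 and C8-N4 change together, or one after the other? Is there an intermediate on the way?

Two conventions help in reading the atoms along the path. Bond orders are Wiberg bond orders in the IAO basis. Unless something else is named, an energy here is an electronic energy at B3LYP-D3(BJ)/def2-SVP in the gas phase, and a barrier is counted from the complex of the two partners.

Start with the position of the saddle point. The transition state comes at 46% of the stretch of the path in which the bonds change, and judged by how far the bond changes have come, the transition state is central. The thing to look at there is the ring of four atoms, C8, C7, C6 and N4, and the three distances around it. In the calculation, at 46% of the stretch of the path in which the bonds change the electronic energy at B3LYP-D3(BJ)/def2-SVP in the gas phase is 56.4 kcal/mol above the complex of the two partners, with C8-C7 at 1.76 Å (bond order 0.67), N4-C6 at 1.93 Å (0.46), C8-N4 at 1.51 Å (0.90).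

Now the height of that saddle point. The climb comes out as a barrier in electronic energy above the complex of the two partners at B3LYP-D3(BJ)/def2-SVP in the gas phase that comes to 56.4 kcal/mol. Beside it stands a barrier in electronic energy above the complex of the two partners at ωB97M-V/def2-TZVP//B3LYP-D3(BJ)/def2-SVP in the gas phase that comes to 58.6 kcal/mol.

Next comes the order of events around the ring. Along the path N4-C6 lags behind C8-C7, and along the path N4-C6 changes before C8-N4. For the spacing, C8-C7 is half changed at 34% of the stretch of the path in which the bonds change, N4-C6 is half changed at 49% of that stretch, and C8-N4 is half changed at 71% of that stretch. And the question of an intermediate? The path has a single stage.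

The next place to look is the product side of the saddle point, and there the eye goes to C8-N4, the bond that breaks, and to the two new bonds in the ring. In the computed path, at 76% of the stretch of the path in which the bonds change the electronic energy at B3LYP-D3(BJ)/def2-SVP in the gas phase is 41.6 kcal/mol above the complex of the two partners, with C8-C7 at 1.60 Å (bond order 0.90), N4-C6 at 1.53 Å (0.89), C8-N4 at 1.77 Å (0.48).

At 76% of that stretch the path is not yet at its end: the energy there lies 51.2 kcal/mol above the minimum at the product end of the path. The step has a reaction energy in electronic energy between the minima at the two ends of the path at B3LYP-D3(BJ)/def2-SVP in the gas phase that comes to -9.6 kcal/mol.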